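`COC(OC)[C@H:9]1[C:4](OC)=[C:3](OC)[C:1]1=O`

A dimethoxymethyl group and one hydrogen sit on C9, a methoxy group sits on each of C3 and C4, and C1 is a carbonyl carbon in the reaction as drawn: `COC(OC)[C@H:9]1[C:4](OC)=[C:3](OC)[C:1]1=O>>COC(OC)/[CH:9]=[C:4](/OC)[C:3](OC)=[C:1]=O`. The step drawn here, read from left to right, is an electrocyclic ring opening of a cyclobutenone to a vinylketene. The reactant is a four-membered ring in which C1 is bonded to C3 and C9, and C3 and C4 share the ring's double bond. C9 is its one stereocentre. The product is an open chain that ends in a ketene unit at C1 and, at its other end, carries the dimethoxymethyl group. One bond breaks, C1-C9, and none forms. C1-C3 rises to a double bond, which gives C1 double bonds to both C3 and its oxygen. C4-C9 rises to a double bond, which makes C9 an alkene carbon and removes the stereocentre. C3-C4 drops to a single bond, and this bond joins the new alkene unit to the ketene unit. Every barrier here is an electronic energy at B3LYP-D3(BJ)/def2-SVP; every structure stays as optimised in the gas phase; a solvent model changes the energy alone; each barrier stands above the reactant at its lowest located minimum. For this step a barrier of 30.3 kcal/mol in the gas phase stands beside one of 31.6 kcal/mol in a conductor-like polarizable continuum model of acetonitrile; that makes a shift of +1.3 kcal/mol. In the class as counted, 919 steps, the median of the shifts is +1.4 kcal/mol, and +0.4 kcal/mol to +2.1 kcal/mol is the span of eight in ten; this step is one of the counted; it lies within that span. Where a further step of this class comes in, to get the barrier in the conductor-like model of acetonitrile, add 1.4 kcal/mol to the one in the gas phase, the margin being 1.0 kcal/mol, the span's greatest distance from the median; such a margin leaves the continuum model's own error aside; the margin of this class is larger than half of its median shift (1.0 kcal/mol against 1.4 kcal/mol): in eight of ten counted steps the barrier shifts the same way, by +0.4 kcal/mol at one end and +2.1 kcal/mol at the other. With this step's own numbers the rule reads 30.3 kcal/mol plus 1.4 kcal/mol, or 31.7 kcal/mol, and the calculation in the conductor-like model of acetonitrile has 31.6 kcal/mol; the gap, 0.1 kcal/mol, lies inside the margin; without the 1.4 kcal/mol of the rule the gap is 1.3 kcal/mol.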